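`C=C/[CH:8]=[N+:6](\C)[CH2-:3].C[C:4]#[C:7]c1ccoc1>>C=C[C@H:8]1[N:6](C)[CH2:3][C:7](c2ccoc2)=[C:4]1C`

`C/[N+:6]([CH2-:3])=[CH:8]\[C:2](C)=O.C[C:4]#[C:7]c1ccoc1>>C[N:6]1[CH2:3][C:7](c2ccoc2)=[C:4](C)[C@H:8]1[C:2](C)=O`

The two reactions shown share their class: either one, taken from left to right as drawn, is a 1,3-dipolar cycloaddition of an azomethine ylide to an alkyne.

One group is all that separates the two drawings: the vinyl member carries a vinyl group on C8, and the acetyl member carries an acetyl group, joined to C8 through its carbonyl carbon C2. On the left-hand side, each member starts from two molecules. One is the azomethine ylide, with C8 double-bonded to N6, a positive charge on N6 and a negative charge on the methylene end C3. The other is the same alkyne in both members, with a methyl group on C4, a furan ring on C7, and a triple bond joining C4 and C7. On the right-hand side, each member has one molecule, built around a ring of five atoms: C8, N6, C3, C7 and C4. Two bonds are new there, for both members alike: C8-C4 and C3-C7. None of the bonds of the left-hand side is gone outright. C8-N6 is a single bond on the right, C4-C7 is a double bond, and the formal charges on N6 and C3 are gone. The changed group stands directly on C8, an atom that takes a new bond. On the left-hand side it sits on the double-bonded carbon of the ylide, and on the right-hand side on the ring carbon between N6 and C4.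

Lower means more negative or less positive, and a lower member is named only where the two differ by more than 1.0 kcal/mol; the reaction energies compared come from the single level B3LYP-D3(BJ)/def2-SVP, for the gas phase; neither kind of energy has structures of its own: structures and harmonic frequencies are those of B3LYP-D3(BJ)/def2-SVP; one definition serves both members: right-hand side less left-hand side, taken between the separate, relaxed molecules of the two sides; the zero-point-corrected energy of a molecule is its electronic energy together with what its harmonic vibrations hold at absolute zero.

In electronic energy the vinyl member shows a reaction energy of -75.6 kcal/mol, the acetyl member one of -69.5 kcal/mol: a difference of 6.1 kcal/mol, and the vinyl member lies lower.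

The vinyl member has a reaction energy of -71.1 kcal/mol in the zero-point-corrected energy, the acetyl member one of -65.7 kcal/mol; the vinyl member's reaction energy is the lower of the two, by 5.4 kcal/mol.

Subtracting the vinyl member's reaction energy from the acetyl member's gives the energy of a formal exchange: the acetyl member's reaction forwards, the vinyl member's backwards.

The vinyl member's reaction energy shifts by +4.5 kcal/mol between electronic energy and the zero-point-corrected energy; the acetyl member's shifts by +3.8 kcal/mol; the difference was +6.1 kcal/mol and becomes +5.4 kcal/mol: a change of 0.7 kcal/mol.

For 876 counted pairs from 582 reactions of the class, signs aside, the median is 4.7 kcal/mol for a reaction energy's shift and 0.3 kcal/mol for a difference's change, and 0.7 kcal/mol bounds the change in eight pairs out of ten; for the 763 pairs that can be ranked in electronic energy, the ranking in the zero-point-corrected energy is the same in 748, reversed in none and too close to call in 15; this pair is one of the pairs counted for the class.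

In the case of one more pair from this class, take the difference as it stands in electronic energy and use that value in the zero-point-corrected energy: eight pairs out of ten stay within 0.7 kcal/mol; of the 763 ranked pairs the ranking survives in 748; single reaction energies are shifted at least twice as much, 4.7 kcal/mol against 0.3 kcal/mol in the median; whether the harmonic treatment is right in itself, these counts do not say.

The rule, applied to this pair, misses by 0.7 kcal/mol, within the 0.7 kcal/mol allowed; in electronic energy as in the zero-point-corrected energy, the lower reaction energy belongs to the vinyl member.

How often such an estimate holds was counted on some computed cases of the class; for further cases it may hold less often.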